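`C/[C:9]([CH3:7])=[CH:8]/[CH:2]=[N:1]/C1CC1`

Start with what hangs on each atom. The nitrogen N1 carries a cyclopropyl group and is doubly bonded to C2, the imine carbon, which bears one hydrogen. Next along the chain comes C8, also with one hydrogen, doubly bonded to C9. C9 carries two methyl groups, and one of them, C7, holds the hydrogen H7 that moves. The cyclopropyl ring has three carbons and stays as drawn on both sides.

The step as drawn: `C/[C:9]([CH3:7])=[CH:8]/[CH:2]=[N:1]/C1CC1>>C[C:9](=[CH2:7])/[CH:8]=[CH:2]\[NH:1]C1CC1`. As drawn, from left to right, this step is a [1,5] sigmatropic shift of hydrogen from a methyl group, cis to the imine carbon and facing the lone pair of nitrogen, to the nitrogen of a 1-azadiene, giving a dienamine.

For the hydrogen, H7-C7 breaks and H7-N1 forms. Along the chain the drawing shifts the double bonds: C7-C9 rises to a double bond, C9-C8 drops to a single bond, C8-C2 rises to a double bond and C2-N1 drops to a single bond.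

What would one look for from these structures alone? The forecaster reasoned that H7-C7 would have to stretch before H7-N1 could pay for it. It reasoned that nitrogen would take the hydrogen more readily than a carbon end, and that the conjugation of the new enamine would help. The forecaster judged the height of the barrier by weighing the stretching against the help from nitrogen. The forecaster assumed that the two bonds would change together with neither in the lead. The forecaster thought the two ends of the step would be of roughly equal stability, so the transition state should sit near the middle of the path. No intermediate was expected, and the forecaster pictured one smooth stage over a single saddle.

Now to the calculation. Unless something else is named, an energy here is an electronic energy at B3LYP-D3(BJ)/def2-SVP in the gas phase, and a barrier is counted from the minimum at the reactant end of the path. The bond orders are of Wiberg's kind, in the IAO basis.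

The atom to watch is H7, on its way from C7 to N1: 26% into the stretch of the path in which the bonds change, the electronic energy at B3LYP-D3(BJ)/def2-SVP in the gas phase stands at 20.7 kcal/mol above the minimum at the reactant end of the path; H7-N1 is 1.55 Å long (bond order 0.20), H7-C7 is 1.19 Å long (0.71).

Where does the transition state lie? The transition state comes at 40% of the stretch of the path in which the bonds change. The blind forecast that the transition state would be central holds: the two forming and breaking bonds have made 53% of their change in bond order at the transition state, on average: by that measure (under 40% early, over 60% late) it is central; where it lies on the way, in per cent of the stretch, is another measure.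

How high is the saddle point? The climb comes out as a barrier of 30.2 kcal/mol in electronic energy above the minimum at the reactant end of the path at ωB97M-V/def2-TZVP//B3LYP-D3(BJ)/def2-SVP in the gas phase. Beside it stands a barrier of 27.5 kcal/mol in electronic energy above the minimum at the reactant end of the path at B3LYP-D3(BJ)/def2-SVP in the gas phase. The blind forecast of 32.0 kcal/mol for the barrier in electronic energy above the minimum at the reactant end of the path at B3LYP-D3(BJ)/def2-SVP in the gas phase came out 4.5 kcal/mol too high.

Where do H7-N1 and H7-C7 each reach the middle of their change? H7-N1 reaches half of its change at 40% of the stretch of the path in which the bonds change; H7-C7 reaches half of its change at 38% of that stretch. On the sequence of the two bonds, the blind forecast that the two bonds would change together along the path is left without a verdict here. As for the shape of the path, the forecast that the path would run in one stage holds: the path has a single stage.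

Back to H7 between C7 and N1: 77% into the stretch of the path in which the bonds change, the electronic energy at B3LYP-D3(BJ)/def2-SVP in the gas phase stands at 16.3 kcal/mol above the minimum at the reactant end of the path; H7-N1 is 1.03 Å long (bond order 0.80), H7-C7 is 1.84 Å long (0.08).

The point at 77% of that stretch is not the path's end: its energy stands 11.4 kcal/mol above the minimum at the product end of the path. The calculation gives a reaction energy in electronic energy between the minima at the two ends of the path at B3LYP-D3(BJ)/def2-SVP in the gas phase that comes to 4.9 kcal/mol. At this level the step is more uphill than the forecaster's guess of roughly equal stability for the two ends suggested.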